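Two bonds have to be made in `C/[CH:7]=[N+:1](/C)[O-:6].c1coc(C[C:9]#[CH:2])n1>>C[C@@H:7]1[N:1](C)[O:6][C:9](Cc2ncco2)=[CH:2]1`: C7-C2 and O6-C9. C7-N1 drops to a single bond. C2-C9 is drawn triple on the left and double on the right.

As drawn, from left to right, this step is a 1,3-dipolar cycloaddition of a nitrone to an alkyne.

Now the structures. C7 carries a methyl group and a hydrogen and is joined to N1, which carries the second methyl group and O6. C2 is the terminal carbon of the alkyne, and C9 carries the methylene link to a five-membered ring of oxygen, nitrogen and three carbons. In the product, C7, N1, O6, C9 and C2 make up a new five-membered ring, with the methylene link still on C9.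

The saddle point of this step and the minima on both sides were optimised at B3LYP-D3(BJ)/def2-SVP, and at that saddle point the reacting atoms form a ring of five atoms. Every other level here is a single point on those structures. Two questions stand open. How high is the barrier at each level? And how far does each number lie from the one at the level of the geometry?

The setting, unless another is named: electronic energy, B3LYP-D3(BJ)/def2-SVP, the gas phase, with a barrier measured from the separated molecules. The calculation finds a barrier of 6.2 kcal/mol at B3LYP-D3(BJ)/def2-SVP in the gas phase, in electronic energy, above the separated molecules. A single point with the same basis set yields a barrier of 14.4 kcal/mol at B3LYP/def2-SVP//B3LYP-D3(BJ)/def2-SVP in the gas phase, in electronic energy, above the separated molecules. A third level, with a different functional and a different basis set, yields a barrier of 10.4 kcal/mol at PBE0-D3(BJ)/def2-TZVP//B3LYP-D3(BJ)/def2-SVP in the gas phase, in electronic energy, above the separated molecules. The fourth level returns a barrier of 13.3 kcal/mol at ωB97X-D/6-311+G(d,p)//B3LYP-D3(BJ)/def2-SVP in the gas phase, in electronic energy, above the separated molecules.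

Now the product side. For the whole step the calculation arrives at a -51.1 kcal/mol reaction energy at B3LYP-D3(BJ)/def2-SVP in the gas phase, in electronic energy, between the separate, relaxed molecules of the two sides. The second level yields a -44.3 kcal/mol reaction energy at B3LYP/def2-SVP//B3LYP-D3(BJ)/def2-SVP in the gas phase, in electronic energy, between the separate, relaxed molecules of the two sides. In the same order there follow a -52.0 kcal/mol reaction energy at PBE0-D3(BJ)/def2-TZVP//B3LYP-D3(BJ)/def2-SVP in the gas phase, in electronic energy, between the separate, relaxed molecules of the two sides and a -49.2 kcal/mol reaction energy at ωB97X-D/6-311+G(d,p)//B3LYP-D3(BJ)/def2-SVP in the gas phase, in electronic energy, between the separate, relaxed molecules of the two sides.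

The differences in the barrier from the level of the geometry come in the same order. Going from B3LYP-D3(BJ)/def2-SVP to B3LYP/def2-SVP//B3LYP-D3(BJ)/def2-SVP, in electronic energy in the gas phase, raises the barrier, counted from the separated molecules, by 8.2 kcal/mol. For the third level, going from B3LYP-D3(BJ)/def2-SVP to PBE0-D3(BJ)/def2-TZVP//B3LYP-D3(BJ)/def2-SVP, in electronic energy in the gas phase, raises the barrier, counted from the separated molecules, by 4.2 kcal/mol. Lastly, going from B3LYP-D3(BJ)/def2-SVP to ωB97X-D/6-311+G(d,p)//B3LYP-D3(BJ)/def2-SVP, in electronic energy in the gas phase, raises the barrier, counted from the separated molecules, by 7.1 kcal/mol.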